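`Clc1cccc(/[CH:4]=[CH:5]\[CH2:3][O:2][CH:8]=[CH2:1])c1>>Clc1cccc([C@@H:4]([CH2:1][CH:8]=[O:2])[CH:5]=[CH2:3])c1`

`N#CC/[CH:4]=[CH:5]\[CH2:3][O:2][CH:8]=[CH2:1]>>N#CC[C@@H:4]([CH2:1][CH:8]=[O:2])[CH:5]=[CH2:3]`

One class holds both reactions shown: taken from left to right as drawn, either one is a Claisen-type [3,3]-sigmatropic rearrangement of an allyl vinyl or allyl aryl ether, sulfide or amine.

The single change between the two structures is the group on C4: a 3-chlorophenyl ring in the 3-chlorophenyl member and a cyanomethyl chain in the cyanomethyl member. On the left-hand side of each reaction stands an open-chain ether whose O2 carries a vinyl unit made up of C8 and C1 and an allyl unit made up of C3, C5 and C4. On the right-hand side stands an aldehyde: C8 is the carbonyl carbon bearing O2, and it is joined through C1 to C4, which also carries a terminal vinyl unit made up of C5 and C3. For both members, the right-hand side has a new carbon-carbon bond, C1-C4, and the O2-C3 bond is gone. C8-O2 rises to a double bond and C3-C5 rises to a double bond, while C1-C8 drops to a single bond and C5-C4 drops to a single bond. On both sides the varied group sits directly on C4, an atom whose bonds change. In the 3-chlorophenyl member a ring carbon is bonded to C4, and the chlorine stands further off on that ring. In the cyanomethyl member a methylene carbon is bonded to C4, and the cyano group stands further off, on that methylene carbon.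

Reactants and products keep their gas-phase structures, and the solvent model is applied to these in a single-point calculation; two reaction energies within 1.0 kcal/mol of each other are too close to call; otherwise the more negative one is named as the lower; for both members the reaction energy is taken between the reactant and the product, each at its lowest located minimum, right-hand side less left-hand side; the level B3LYP-D3(BJ)/def2-SVP and electronic energy are common to the four reaction energies. For the reaction energy in the gas phase the calculation returns -13.9 kcal/mol for the 3-chlorophenyl member and -19.4 kcal/mol for the cyanomethyl member: the cyanomethyl member is lower in reaction energy by 5.5 kcal/mol. The 3-chlorophenyl member's reaction energy in a conductor-like polarizable continuum model of toluene amounts to -14.5 kcal/mol, the cyanomethyl member's to -19.7 kcal/mol; the cyanomethyl member's reaction energy is the lower of the two, by 5.2 kcal/mol. The cyanomethyl member's reaction energy less the 3-chlorophenyl member's equals the energy of an exchange on paper, in which the cyanomethyl member's reaction runs forwards and the 3-chlorophenyl member's backwards. From the gas phase to the conductor-like model of toluene, -0.6 kcal/mol is the shift of the 3-chlorophenyl member's reaction energy and -0.3 kcal/mol that of the cyanomethyl member's; the difference reads -5.5 kcal/mol in the gas phase and -5.2 kcal/mol in the conductor-like model of toluene and so changes by 0.3 kcal/mol. From 1,515 reactions of this class 1,477 pairs were formed and counted: the median sizes are 0.6 kcal/mol for the shift of a reaction energy and 0.3 kcal/mol for the change of a difference; in eight pairs out of ten the change stays at 0.6 kcal/mol or less; a lower member is named in the gas phase in 1,083 pairs; in the conductor-like model of toluene that member stays lower in 1,015, gives way in none, and the call is too close in 68; this pair was itself counted. Given a further pair from this class, the difference in the conductor-like model of toluene can be put equal to the one in the gas phase, a rule that is off by 0.6 kcal/mol or less eight times out of ten; the ranking is kept in 1,015 of 1,083 ranked pairs; for a single reaction energy the median shift is 0.6 kcal/mol, two times the difference's 0.3 kcal/mol or more; agreement between the two settings is counted; the accuracy of the continuum model is a separate matter. This pair: a change of 0.3 kcal/mol in the difference, within the 0.6 kcal/mol that covers eight pairs in ten; the ranking is the same both times: the cyanomethyl member lies lower in the gas phase and in the conductor-like model of toluene.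

How often such an estimate holds was counted on some computed cases of the class; for further cases it may hold less often.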